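The bonds to be made and broken are read from the reaction as drawn: `[N-:8]=[N+:7]=[O:6].Clc1ccc(C[C:9]#[CH:5])cc1>>Clc1ccc(C[c:9]2[n:8][n:7][o:6][cH:5]2)cc1`. The step drawn here, read from left to right, is a 1,3-dipolar cycloaddition of nitrous oxide to an alkyne. Two bonds form, O6-C5 and N8-C9, and none breaks. Nitrous oxide is the three-atom chain O6, N7, N8, drawn with two double bonds, a formal positive charge on the central N7 and a formal negative charge on the terminal N8. The alkyne is a terminal one: C5 carries a hydrogen, and C9, joined to C5 by the triple bond, carries a methylene group that links it to a benzene ring with chlorine para to that methylene. The oxygen end of the chain meets the hydrogen-bearing carbon C5, and the nitrogen end meets the substituted carbon C9. New in the product is a five-membered ring that contains both new bonds, with N7 between O6 and N8 and the former triple bond C5-C9 now a ring bond; the formal charges of the chain are gone. Both barriers count from the separated molecules, at B3LYP-D3(BJ)/def2-SVP in the gas phase, with geometries and harmonic frequencies of that level; in this class two molecules meet at the saddle point. Vibrations keep half a quantum each even at absolute zero: the zero-point energy; its change on the way to the saddle point goes into the barrier. With zero-point energy the barrier of this step reads 24.2 kcal/mol, in electronic energy 23.6 kcal/mol: they differ by the correction, +0.6 kcal/mol. The median of the corrections over 119 counted steps of this class is +0.6 kcal/mol; between +0.5 kcal/mol and +0.7 kcal/mol lie four of five; the step told here lies inside that range. An estimate for a further step of the class: its electronic barrier and 0.6 kcal/mol on top, give or take 0.1 kcal/mol; at least four counted steps in five bear that out. Checked on this step itself: 24.2 kcal/mol from the rule, 24.2 kcal/mol from the calculation, a distance of 0.0 kcal/mol, inside the margin.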